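`COC(=O)[C:2]1=[CH:1]C[CH:8]=[CH:7]1.C1COC([CH:6]=[O:3])O1`

What is the barrier of this step, and how does the number change with the kind of energy in which it is quoted?

The bonds that have to be made are C8-C6 and C1-O3, in the reaction `COC(=O)[C:2]1=[CH:1]C[CH:8]=[CH:7]1.C1COC([CH:6]=[O:3])O1>>COC(=O)[C:2]1=[CH:7][C@H:8]2C[C@@H:1]1[O:3][C@@H:6]2C1OCCO1`. No bond breaks outright. C6-O3 drops to a single bond. C2-C1 drops to a single bond, C8-C7 drops to a single bond, and C7-C2 rises to a double bond. The ester group stays on C2, and the five-membered ring with its two oxygens stays on C6. The ring carbons C1 and C8 are the two ends of the diene, with a methylene carbon between them in the drawn ring, and this carbon ends as a bridge of one atom. The step drawn here, read from left to right, is a hetero-Diels-Alder reaction of a diene with a heterodienophile. The reacting atoms form a ring of six atoms at the transition state, and its shape is exo.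

Three questions are open. How high does the saddle point stand above the two separated molecules? What happens to that height as each further term joins the bare electronic energy? And where does the step end?

For the answer, the level is ωB97M-V/def2-TZVP//B3LYP-D3(BJ)/def2-SVP in the gas phase, the energies are given in electronic energy and a barrier is counted from the separated molecules, unless something else is named. The calculation finds a 14.6 kcal/mol barrier in electronic energy above the separated molecules at ωB97M-V/def2-TZVP//B3LYP-D3(BJ)/def2-SVP in the gas phase. Zero-point energy is the first term to join it, and next comes a 16.9 kcal/mol barrier in electronic energy with zero-point energy above the separated molecules at ωB97M-V/def2-TZVP//B3LYP-D3(BJ)/def2-SVP in the gas phase. The enthalpy of activation is the difference in enthalpy between the saddle point and the separated molecules, that is, the electronic energy difference with the zero-point energy, the thermal energy of vibration, rotation and translation and the pressure-volume term included. Next in line stands a 16.0 kcal/mol barrier in enthalpy above the separated molecules at ωB97M-V/def2-TZVP//B3LYP-D3(BJ)/def2-SVP in the gas phase. The step to free energy starts from the harmonic treatment of the low modes, and the same saddle point carries a 30.7 kcal/mol barrier in free energy (harmonic, 1 atm) above the separated molecules at ωB97M-V/def2-TZVP//B3LYP-D3(BJ)/def2-SVP in the gas phase. Treating the low modes after Grimme, the calculation has a 31.4 kcal/mol barrier in free energy (low modes after Grimme, 1 atm) above the separated molecules at ωB97M-V/def2-TZVP//B3LYP-D3(BJ)/def2-SVP in the gas phase. Only the standard state is left to change. For the harmonic treatment, the changed standard state brings a 28.8 kcal/mol barrier in free energy (harmonic, 1 M) above the separated molecules at ωB97M-V/def2-TZVP//B3LYP-D3(BJ)/def2-SVP in the gas phase. For the treatment after Grimme, it brings a 29.5 kcal/mol barrier in free energy (low modes after Grimme, 1 M) above the separated molecules at ωB97M-V/def2-TZVP//B3LYP-D3(BJ)/def2-SVP in the gas phase.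

All of these numbers belong to one and the same saddle point, and each is correct for the kind of energy it names. What remains is where the step leads. The step has a reaction energy of -10.6 kcal/mol in electronic energy between the minima at the two ends of the path at ωB97M-V/def2-TZVP//B3LYP-D3(BJ)/def2-SVP in the gas phase. The same step has a reaction energy of -7.5 kcal/mol in electronic energy between the minima at the two ends of the path at B3LYP-D3(BJ)/def2-SVP in the gas phase.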